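Start with what the drawing of `C[NH:7][CH:5](C)/[N:4]=[CH:3]\[CH:1]=[CH2:8]` shows. C5 is a carbon with two nitrogens on it: the imine nitrogen N4 and the methylamino nitrogen N7, plus a methyl group and a hydrogen. N4 is doubly bonded to C3, and C3 carries a vinyl group made of C1 and the terminal methylene C8. The product `C[NH:7][CH:1]1[CH2:8][CH:3]1/[N:4]=[CH:5]\C` has a three-membered ring of C1, C8 and C3. In it the methylamino group sits on C1, and N4 on C3 is now doubly bonded to C5.

Comparing the two drawings gives the list of changes. N7-C1 forms. C3-C8 forms and closes the small ring. C5-N7 breaks. C1-C8 drops to a single bond, C3-N4 drops to a single bond, and C5-N4 rises to a double bond. At the transition state the reacting atoms form a ring of six atoms.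

What would one expect from these structures alone? The forecaster reasoned that N7 is the most nucleophilic site, and mistook C1 for an electrophilic carbon of the conjugated chain, whose electrophilic carbons are in fact C3 and C8. On that premise it expected the amine to attack C1 at the start, with positive charge building on N7 and negative charge spread over C8, C3 and N4, overlooking that a saturated C1 would cut C8 off from conjugation with C3 and N4. The forecaster thought that only then would C3-C8 close and C5-N7 let go. The forecaster concluded that the path would run in two stages through a single transition state. The barrier was expected to be costly, since a cyclopropane has to be built and a true sigma bond at C5 has to be given up with no outside base. The forecaster judged that the conjugation and the nucleophilic amine should take something off that cost. The transition state was expected to be central.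

Now the path itself, from the reactant end. Two conventions are needed for it: barriers are counted from the minimum at the reactant end of the path; unless something else is named they are given in electronic energy, in the gas phase, at B3LYP-D3(BJ)/def2-SVP, and by bond order is meant the Wiberg bond order in the IAO basis, by charge the IAO charge.

The place to look on the way up is the contact between the amine nitrogen and the inner vinyl carbon, with the old bond from C5 to nitrogen beside it: at 25% of the stretch of the path in which the bonds change the electronic energy at B3LYP-D3(BJ)/def2-SVP in the gas phase is 38.1 kcal/mol above the minimum at the reactant end of the path, with C3-C8 at 2.38 Å (bond order 0.10), N7-C1 at 1.76 Å (0.50), C5-N7 at 1.55 Å (0.90). On when the new nitrogen-carbon bond passes its midpoint, N7-C1 reaches half of its change at 26% of the stretch of the path in which the bonds change. For the two nitrogen bonds against each other, along the path C5-N7 lags behind N7-C1.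

Where is the top? In the calculation the transition state lies at 60% of the stretch of the path in which the bonds change. The blind forecast that the transition state would be central does not hold: judged by how far the bond changes have come, the transition state is late.

Beyond the top, the thing to watch is the ring closure between C3 and C8, with the departing bond at C5 next to it: at 74% of the stretch of the path in which the bonds change the electronic energy at B3LYP-D3(BJ)/def2-SVP in the gas phase is 53.8 kcal/mol above the minimum at the reactant end of the path, with C3-C8 at 2.07 Å (bond order 0.55), N7-C1 at 1.45 Å (0.99), C5-N7 at 2.26 Å (0.21). For that closing bond, C3-C8 reaches half of its change at 68% of the stretch of the path in which the bonds change. As to the sequence, the blind forecast that N7-C1 would change before C3-C8 along the path holds: along the path N7-C1 changes before C3-C8. On the number of stages, the forecast that the path would run in two stages does not hold: along the path the bonds change in one stage.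

That leaves the height of the climb. The path's own top corresponds to a barrier in electronic energy above the minimum at the reactant end of the path at B3LYP-D3(BJ)/def2-SVP in the gas phase that comes to 57.7 kcal/mol. A single-point energy on the same geometries yields a barrier in electronic energy above the minimum at the reactant end of the path at ωB97M-V/def2-TZVP//B3LYP-D3(BJ)/def2-SVP in the gas phase that comes to 64.0 kcal/mol. The blind forecast of 40.0 kcal/mol for the barrier in electronic energy above the minimum at the reactant end of the path at B3LYP-D3(BJ)/def2-SVP in the gas phase came out 17.7 kcal/mol too low.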